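Which bonds have to be made and broken in `C[C:5](C)=[N+:4](c1ccccc1)[BH3-:1]>>C[CH:5](C)[N:4](c1ccccc1)[BH2:1]`?

The step drawn here, read from left to right, is a hydride shift from boron to carbon in the Lewis adduct of a borane and an imine. The step starts from the Lewis adduct of the borane and the imine, and the B-N bond stays; the saddle point and the path are computed here for that adduct alone, in the gas phase.

Where does H1 go? It passes from B1 to C5: H1-C5 forms and B1-H1 breaks. The carbon-nitrogen bond C5-N4 drops to a single bond.

What sits at each reacting atom in `[BH3-:1][N+:4](=[C:5](C)C)c1ccccc1`? B1 bears three hydrogens, H1 among them, and is bonded to N4; it carries the formal negative charge. N4 carries the formal positive charge and has three partners: B1, a phenyl group and C5, the last by a double bond. C5 bears two methyl groups and, as drawn, no hydrogen.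

What stands at those atoms in `[BH2:1][N:4](c1ccccc1)[CH:5](C)C`? Neither formal charge remains. B1 bears two hydrogens and N4, and N4 is a neutral nitrogen with three single bonds. C5 has four neighbours: the former H1, N4 and the two methyl carbons.

Barriers are told in electronic energy, at B3LYP-D3(BJ)/def2-SVP; nothing was optimised in a solvent model: the gas-phase geometries are kept, and the energy in such a model is computed on them as they are; as its zero a barrier has the reactant at its lowest located minimum.

This step has a barrier of 25.9 kcal/mol in the gas phase and one of 27.5 kcal/mol in a conductor-like polarizable continuum model of toluene; that makes a shift of +1.6 kcal/mol.

Taking the 108 counted steps of the class together, a median shift of +1.4 kcal/mol is found, and a span of +1.0 kcal/mol to +1.8 kcal/mol for eight of ten; this step, itself counted, lies within that span.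

Where a further step of this class comes in, its barrier in the gas phase plus 1.4 kcal/mol stands for the one in the conductor-like model of toluene, in most cases within 0.4 kcal/mol (so far does the span reach from its median); such a margin leaves the continuum model's own error aside.

Taking this step as the case, 25.9 kcal/mol plus 1.4 kcal/mol is 27.3 kcal/mol, and the calculation in the conductor-like model of toluene has 27.5 kcal/mol, a distance of 0.2 kcal/mol, inside the margin; the barrier in the gas phase, left as it is, lies 1.6 kcal/mol from the value computed in the conductor-like model of toluene.

How often such an estimate holds was counted on some computed cases of the class; for further cases it may hold less often.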